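Student: How do these two molecules join into one ring, and how high is the hill on the way?

Start with what the drawings show. Partner A is `[CH:1]#[N+:7][NH-:8]`, which bears C1, N7 and N8, and partner B is `[CH2:9]=[C:5](CC)C(=O)OC`, which bears C5 and C9. In partner A the three reacting atoms stand in a row, with a formal positive charge on N7 and a formal negative charge on N8, and both end atoms carry a hydrogen. In partner B the atom C5 holds an ethyl group and a methyl ester group, and C9 is a plain methylene end. The whole step is `[CH:1]#[N+:7][NH-:8].CC[C:5](C(=O)OC)=[CH2:9]>>CC[C@@:5]1(C(=O)OC)[CH:1]=[N:7][NH:8][CH2:9]1`. C1-C5 forms and N8-C9 forms, so a ring closes, and C5 ends up with four carbon neighbours. C5-C9 drops to a single bond, and C1-N7 drops from a triple to a double bond. The reacting atoms make a ring of five atoms at the saddle point, and the ester carbonyl group is s-cis to the reacting C5-C9 double bond.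

What would one expect from the structures alone? A forecaster reasoned that C1 has to reach a carbon flanked by an ethyl group and an ester group. It reasoned that N8 meets an open methylene end, so N8-C9 should be the more developed and the shorter contact. The forecaster judged partner A to be very reactive, but it thought that this way of pairing the ends should cost something extra. The barrier was therefore expected to be neither very low nor high.

Now the geometry. The optimised saddle point has C1-C5 at 2.38 Å and N8-C9 at 2.27 Å at the transition state. For the carbon-carbon contact, the forecast of 2.35 Å for C1-C5 came out 0.03 Å too short, which counts as a hit. The forecast of 2.20 Å for N8-C9 came out 0.07 Å too short, which counts as a hit. How far has each bond come? A word on the measures: the charges are IAO charges and the bond orders are of Wiberg's kind, in the IAO basis, at B3LYP-D3(BJ)/def2-SVP. By that count C1-C5 has covered 22% of the way to its product bond order at the transition state, and N8-C9 has covered 28% of the way to its product bond order. On the matter of sequence, the blind forecast that N8-C9 would be further along than C1-C5 at the transition state has the numbers leaning in its favour: they put N8-C9 ahead, though not by enough on every measure for a firm call. As to where the structure lies between the two ends, the saddle point is early.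

Which partner hands over electrons? In the calculation partner A has given up 0.08 e of charge at the transition state.

Only now the energy, and a convention comes with it: energies are given in enthalpy at PBE0-D3(BJ)/def2-TZVP//B3LYP-D3(BJ)/def2-SVP in the gas phase, unless something else is named, and a barrier is counted from the separated molecules. The climb comes out as a 4.4 kcal/mol barrier in enthalpy above the separated molecules at PBE0-D3(BJ)/def2-TZVP//B3LYP-D3(BJ)/def2-SVP in the gas phase. The step ends with a reaction energy in enthalpy between the separate, relaxed molecules of the two sides at PBE0-D3(BJ)/def2-TZVP//B3LYP-D3(BJ)/def2-SVP in the gas phase that comes to -60.6 kcal/mol. Regarding the height of the hill, the blind forecast of 13.0 kcal/mol for the barrier in enthalpy above the separated molecules at PBE0-D3(BJ)/def2-TZVP//B3LYP-D3(BJ)/def2-SVP in the gas phase came out 8.6 kcal/mol too high.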